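Start with what you can read off the drawing, the groups around the sulfur in this reaction: `CC[C:3]1=[CH:8][CH:1]=[CH:6][CH2:10][S:7](=O)(=O)[CH2:4]1>>CC[C:3](/[CH:8]=[CH:1]\[CH:6]=[CH2:10])=[CH2:4].O=[S:7]=O`. As drawn, from left to right, this step is a cheletropic loss of sulfur dioxide from a 2,7-dihydrothiepine 1,1-dioxide to a hexa-1,3,5-triene whose middle double bond is cis along the chain. What sits on S7? Two oxygens and two methylene carbons, C10 and C4, and these close a ring of seven atoms, six carbons and the sulfur. What lies next to those methylene carbons? C4 is joined to C3, a ring carbon that carries the ethyl group, and C10 is joined to C6, which bears one hydrogen. Between C3 and C6 you see two double bonds, C3 to C8 and C1 to C6, linked by the single bond from C8 to C1. Which bonds break? C10-S7 breaks and C4-S7 breaks, and S7 departs with its two oxygens as sulfur dioxide. What happens in the carbon chain? C3-C4 rises to a double bond, C8-C3 drops to a single bond, C1-C8 rises to a double bond, C6-C1 drops to a single bond, and C10-C6 rises to a double bond. C4 and C10 now stand as the two methylene ends of the chain. On geometries from B3LYP-D3(BJ)/def2-SVP throughout: electronic energies in the gas phase, with barriers from the reactant at its lowest located minimum. This step's barrier is 19.1 kcal/mol at B3LYP/def2-SVP and 20.6 kcal/mol at B3LYP-D3(BJ)/def2-SVP: it moves by +1.5 kcal/mol. In its class, 109 steps computed alike, the same change comes to +1.6 kcal/mol in the median and to between +0.8 kcal/mol and +1.8 kcal/mol in eight of ten: this step lies inside that span. In eight of ten or more of these steps the class's median, added to the barrier at B3LYP/def2-SVP, gave the barrier at B3LYP-D3(BJ)/def2-SVP to within 0.8 kcal/mol: on a next step of the class computed alike allow for that much. Left as it stands, this step's 19.1 kcal/mol at B3LYP/def2-SVP lies 1.5 kcal/mol from its barrier at B3LYP-D3(BJ)/def2-SVP; once the median is added the distance is 0.1 kcal/mol (the sum: 20.7 kcal/mol): within the allowance. This step belongs to the 109 steps counted. With the geometries unchanged, a better level, ωB97M-V/def2-TZVP, gives this step a barrier of 37.3 kcal/mol.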